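`COC(OC)[C:5](=[CH2:3])[CH2:6][O:8][C:2](C)=[S:1]`

S1-C3 has to be made and O8-C6 has to be broken in `COC(OC)[C:5](=[CH2:3])[CH2:6][O:8][C:2](C)=[S:1]>>COC(OC)[C:5]([CH2:3][S:1][C:2](C)=[O:8])=[CH2:6]`. The step drawn here, read from left to right, is a concerted [3,3] rearrangement of an O-allylic thiono compound to the S-allylic thiolo compound. In the reactant, C2 carries a methyl group, a double bond to S1 and a single bond to O8. O8 links C2 to the methylene carbon C6, and C6 is bonded to C5. C5 is an alkene carbon: its double bond runs to the terminal methylene carbon C3, and its remaining substituent is a dimethoxymethyl group, a carbon bearing one hydrogen and two methoxy groups. S1 and C3, the two atoms to be joined, are the ends of the chain S1, C2, O8, C6, C5, C3. In the product, S1-C3 is the new bond, and it joins the sulfur to a methylene carbon. C2-O8 rises to a double bond, which makes C2 a carbonyl carbon, and S1-C2 drops to a single bond. C6-C5 rises to a double bond, C5-C3 drops to a single bond, and C6 is now the terminal methylene carbon. At the saddle point, the six reacting atoms form a ring, and its shape is chair. Barriers from the reactant at its lowest located minimum, in electronic energy, in the gas phase, on geometries optimised at B3LYP-D3(BJ)/def2-SVP. This step's barrier is 29.9 kcal/mol at B3LYP/def2-SVP and 28.2 kcal/mol at B3LYP-D3(BJ)/def2-SVP: it moves by -1.7 kcal/mol. In its class, 201 steps computed alike, the same change comes to -2.2 kcal/mol in the median and to between -3.5 kcal/mol and -1.0 kcal/mol in eight of ten: this step lies inside that span. Take the barrier at B3LYP/def2-SVP of a next step computed alike and add the median of its class; the barrier at B3LYP-D3(BJ)/def2-SVP should lie within 1.3 kcal/mol of that: it held in eight of ten or more of these steps. Taken as it is, this step's barrier at B3LYP/def2-SVP misses the one at B3LYP-D3(BJ)/def2-SVP by 1.7 kcal/mol; the class's median added gives a sum of 27.7 kcal/mol, 0.5 kcal/mol away: within the allowance. This step does not belong to the 201 steps counted.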